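In the reaction `N#Cc1cccc([C:6]#[N+:5][N-:8][C:9](c2ccccc2)=[O:2])c1>>N#Cc1cccc(-[c:6]2[n:5][n:8][c:9](-c3ccccc3)[o:2]2)c1`, C6 carries a benzene ring with a cyano group meta to the point of attachment, and C9 carries an unsubstituted phenyl ring. As drawn, from left to right, this step is a ring closure of an N-acyl nitrile imine to a 1,3,4-oxadiazole. The reactant is an open-chain molecule. Its reacting part begins at C6, which is triply bonded to N5; N5 is singly bonded to N8, and N8 is singly bonded to C9. C9 is a carbonyl carbon, and its oxygen is O2, which has C9 as its sole neighbour. N5 bears a formal positive charge and N8 a formal negative charge. C6 has two neighbours in the reactant, N5 and a carbon of its benzene ring. The product is a neutral molecule built around a five-membered ring of C6, N5, N8, C9 and O2. In this ring, O2 stands between C6 and C9, and the two nitrogen atoms are neighbours. The new bond is C6-O2, which closes the ring and gives C6 a third neighbour and O2 a second one. As drawn, no bond between two atoms is lost. The triple bond C6-N5 of the reactant is drawn as a double bond in the product. The carbonyl bond C9-O2 drops to a single bond. N8-C9 rises to a double bond. The formal charges on N5 and N8 are absent from the product as drawn. The geometries come from B3LYP-D3(BJ)/def2-SVP and stay the same at both levels; all energies are electronic energies in the gas phase; a reaction energy is the difference between the reactant and the product, each at its lowest located minimum. This step's reaction energy is -33.6 kcal/mol at B3LYP-D3(BJ)/def2-SVP and -42.7 kcal/mol at ωB97M-V/def2-TZVP: a shift of -9.1 kcal/mol. In this class, with 134 steps counted, the median shift is -8.9 kcal/mol, with eight of ten between -9.7 kcal/mol and -8.1 kcal/mol; among those counted, this step lies inside that span. As to a further step of the class, take 8.9 kcal/mol off the value at B3LYP-D3(BJ)/def2-SVP, and the result estimates that step's reaction energy at ωB97M-V/def2-TZVP, usually to within 0.8 kcal/mol (how far that span reaches from its median); the margin is on the shift between the two levels alone, not on how accurate either level is. Worked on this step, -33.6 kcal/mol less 8.9 kcal/mol makes -42.5 kcal/mol, where ωB97M-V/def2-TZVP gives -42.7 kcal/mol; the two values lie 0.2 kcal/mol apart, inside the margin.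

How often such an estimate holds was counted on some computed cases of the class; for further cases it may hold less often.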